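When this sulfine meets this alkyne, which alkyne carbon joins which end of the sulfine, and how high is the barrier each way?

Let us begin with the structures and with what the two ways have in common. The starting pair is the same for both: the sulfine `O=C(C(F)(F)F)/[CH:3]=[S+:2]/[O-:4]` and the alkyne `C[C:5]#[C:8]Br`. Read the sulfine atom by atom. C3 carries one hydrogen and a carbonyl group with a trifluoromethyl group on it. C3 is double-bonded to S2, S2 carries the formal positive charge, and S2 is bonded to O4, which carries the formal negative charge. The two ends of this three-atom chain are C3 and O4, and those are the atoms that take new bonds. In the alkyne, C5 carries the methyl group, C8 carries the bromine, and a triple bond joins them. Each alkyne carbon takes one of the two new bonds, and a ring of five atoms closes, made of C3, S2, O4, C5 and C8. The atoms of the ring are the same either way. What differs is how they sit around it: which alkyne carbon goes to O4 and which to C3.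

Take the two choices in turn. The bromo-bearing carbon at oxygen path: this sulfine has two forms, and this step starts from the one with the larger group on carbon across from the oxygen; its barrier and reaction energy count from that form alone. As drawn, the reaction is `O=C(C(F)(F)F)/[CH:3]=[S+:2]/[O-:4].C[C:5]#[C:8]Br>>C[C:5]1=[C:8](Br)[O:4][S:2][C@@H:3]1C(=O)C(F)(F)F`. C3-C5 and O4-C8 are the new bonds, C3-S2 drops to a single bond, and the product is `C[C:5]1=[C:8](Br)[O:4][S:2][C@@H:3]1C(=O)C(F)(F)F`, where C8, with its bromine, sits between C5 and O4 in the ring. The bromo-bearing carbon at carbon path: this sulfine has two forms, and this step starts from the one with the larger group on carbon across from the oxygen; its barrier and reaction energy count from that form alone. Here the drawn reaction is `O=C(C(F)(F)F)/[CH:3]=[S+:2]/[O-:4].C[C:5]#[C:8]Br>>C[C:5]1=[C:8](Br)[C@@H:3](C(=O)C(F)(F)F)[S:2][O:4]1`. C3-C8 and O4-C5 are the new bonds, C3-S2 again drops to a single bond, and the product is `C[C:5]1=[C:8](Br)[C@@H:3](C(=O)C(F)(F)F)[S:2][O:4]1`, where C8 sits between C5 and C3. In both products C5 and C8 are joined by a double bond.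

The fork leaves several questions open. How far have the new bonds come at each transition state? How high is each barrier? Which path has the lower one, and do the two products differ in energy?

Now walk along each path. At the transition state of each, the reacting atoms form a ring of five atoms, and the carbonyl group on C3 is s-trans to the reacting C3-S2 double bond. To track each new bond we need a scale for it. By bond order is meant the Wiberg bond order in the IAO basis, at B3LYP-D3(BJ)/def2-SVP.

On the path with the bromo-bearing carbon at oxygen, the optimised structure has C3-C5 at 2.30 Å and O4-C8 at 2.12 Å at the transition state of the bromo-bearing carbon at oxygen path. How far have these two bonds come? C3-C5 has made 30% of its change in bond order, and O4-C8 has made 28% of its change in bond order.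

Turn to the path with the bromo-bearing carbon at carbon, where the computed saddle point has C3-C8 at 2.26 Å and O4-C5 at 2.19 Å at the transition state of the bromo-bearing carbon at carbon path. On the same scale, C3-C8 has made 31% of its change in bond order, and O4-C5 has made 25% of its change in bond order.

Now for the heights of the two barriers. Unless something else is named, an energy here is an electronic energy at ωB97M-V/def2-TZVP on geometries from B3LYP-D3(BJ)/def2-SVP in the gas phase and a barrier is counted from the separated molecules. Setting the two paths side by side, from the bromo-bearing carbon at oxygen path to the bromo-bearing carbon at carbon path the barrier in electronic energy above the separated molecules at ωB97M-V/def2-TZVP//B3LYP-D3(BJ)/def2-SVP in the gas phase goes down by 2.2 kcal/mol, from 24.4 kcal/mol to 22.2 kcal/mol. The bromo-bearing carbon at carbon path is favoured over the bromo-bearing carbon at oxygen path, of the paths computed.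

What sets the two transition states apart? Begin with where each one stands along its path. The transition state is early in both paths. Do the two new bonds keep pace with each other on the path with the bromo-bearing carbon at oxygen? At the transition state of the bromo-bearing carbon at oxygen path, C3-C5 and O4-C8 are about equally far along.

The two products are different rings, and their energies can be put side by side too. The reaction energy in electronic energy between the separate, relaxed molecules of the two sides at ωB97M-V/def2-TZVP//B3LYP-D3(BJ)/def2-SVP in the gas phase on the bromo-bearing carbon at oxygen path, -55.1 kcal/mol, is higher than that on the bromo-bearing carbon at carbon path, -58.1 kcal/mol.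

One comparison remains, at the level of the geometries themselves. The barrier in electronic energy above the separated molecules at B3LYP-D3(BJ)/def2-SVP in the gas phase on the bromo-bearing carbon at oxygen path, 12.9 kcal/mol, is higher than that on the bromo-bearing carbon at carbon path, 11.6 kcal/mol.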